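`C/[N+:3]([O-:8])=[CH:1]/C1CC1.C[C:7]#[CH:4]`

Five atoms make up the ring in which everything happens here: C1, N3 and O8 from the nitrone, C4 and C7 from the alkyne. The nitrone is `C/[N+:3]([O-:8])=[CH:1]/C1CC1`. Its C1 carries a cyclopropyl group and a hydrogen, N3 carries a methyl group and a formal positive charge, and O8 carries the formal negative charge. The alkyne is propyne, `C[C:7]#[CH:4]`, with C4 as the end that bears the hydrogen and C7 as the end that bears the methyl group. The product is `C[N:3]1[O:8][C:7](C)=[CH:4][C@H:1]1C1CC1`, a five-membered heterocycle that keeps the cyclopropyl group on C1 and the methyl group on C7.

Reading the two drawings side by side gives the list of changes. C1-C4 forms and O8-C7 forms, and these two new bonds tie the ends of the nitrone to the two alkyne carbons. C1-N3 drops to a single bond. C4-C7, a triple bond in propyne, is drawn as a double bond in the product. N3-O8 stays drawn as a single bond on both sides.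

That leaves the questions a drawing cannot answer. How high is the climb? Where on the path does the top lie? Do the bond changes come in one go, or is there a halt between them? And where do the atoms stand near the two ends of the path?

A word on conventions comes in at this point: the level is B3LYP-D3(BJ)/def2-SVP in the gas phase and the energies are given in electronic energy, unless something else is named; a barrier is counted from the complex of the two partners. Also, bond orders are Wiberg bond orders in the IAO basis.

Start at the reactant end and look at the two gaps that have to close, the one between the two carbons and the one between oxygen and carbon. In the calculation, 2% into the stretch of the path in which the bonds change, the electronic energy at B3LYP-D3(BJ)/def2-SVP in the gas phase stands at 8.6 kcal/mol above the complex of the two partners; C1-C4 is 2.63 Å long (bond order 0.05), O8-C7 is 2.53 Å long (0.06).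

Next comes the top of the hill. Measured along the path, the transition state lies at 38% of the stretch of the path in which the bonds change, and judged by how far the bond changes have come, the transition state is early. The computed climb comes out as a 17.9 kcal/mol barrier in electronic energy above the complex of the two partners at B3LYP-D3(BJ)/def2-SVP in the gas phase. A single-point energy on the same geometries gives a 20.1 kcal/mol barrier in electronic energy above the complex of the two partners at ωB97M-V/def2-TZVP//B3LYP-D3(BJ)/def2-SVP in the gas phase.

Is there any resting place between the two bond closures? As for the shape of the path, along the path the bonds change in one stage. Each new bond also has a midpoint that can be located. For the carbon-carbon bond, C1-C4 reaches half of its change at 49% of the stretch of the path in which the bonds change. For the oxygen-carbon bond, O8-C7 reaches half of its change at 57% of that stretch.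

What remains is the product end, where the thing to look at is again the same two contacts, now as ring bonds, and the energy beside them. On the computed path, 97% into the stretch of the path in which the bonds change, the electronic energy at B3LYP-D3(BJ)/def2-SVP in the gas phase stands at 30.7 kcal/mol below the complex of the two partners; C1-C4 is 1.57 Å long (bond order 0.96), O8-C7 is 1.47 Å long (0.96).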